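`O[C@H](C)[C@H]1C(=O)N2C(=C([C@@H]([C@@H]21)C)S[C@@H]1CN[C@@H](C1)CSc1c([c:6]ccn1)OC[CH:3]=[CH2:8])C(O)=O`

Two bonds carry this step, C8-C6 and C8-C3, in `O[C@H](C)[C@H]1C(=O)N2C(=C([C@@H]([C@@H]21)C)S[C@@H]1CN[C@@H](C1)CSc1c([c:6]ccn1)OC[CH:3]=[CH2:8])C(O)=O>>c1c[c:6]2[CH2:8][CH:3]COc2c(n1)SC[C@@H]1C[C@H](SC2[C@H](C)[C@H]3N(C=2C(=O)O)C([C@@H]3[C@H](O)C)=O)CN1`. C8-C6 is the one new bond, and C8-C3, the double bond of the allyl group, turns into a single bond. In kind, the step is an attack of an aryl radical on an allyl group that closes a six-membered ring.

Now the neighbours. C6 is the pyridine carbon that bears the unpaired electron as drawn. On one side it has the ring carbon holding the oxygen of the allyl group, and on the other a ring carbon with a hydrogen. The oxygen is tied through a methylene to C3, and C8 is the terminal methylene of the alkene. In the product the unpaired electron stands on C3, and C8 is a methylene of the new ring.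

How close do C8 and C6 come at the saddle point, and how much has C8-C3 stretched there? In the reactant the calculation finds C8-C3 of length 1.32 Å in the path's first minimum. The transition state shows C8-C6 at 2.31 Å at the saddle point, together with C8-C3 measuring 1.35 Å in the transition state. The product has C8-C6 measuring 1.51 Å at the product end, and with it C8-C3 measuring 1.49 Å at the path's end.

How high is the climb, and where does the step land? For the energies, gas-phase electronic energy is meant, measured from the path's first minimum. A neural network potential named OrbMol v2 supplied the energies and coordinates. The step faces a barrier that comes to 7.8 kcal/mol. Its balance is a reaction energy that comes to -36.1 kcal/mol between the two end minima. The path was traced from one starting conformer. The potential mimics ωB97M-V/def2-TZVPD.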